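`C=[CH:9][N+:2]([O-:4])=[CH2:8]`

Question: for the shift of the vinyl carbon C9 from N2 to O4 in `C=[CH:9][N+:2]([O-:4])=[CH2:8]`, giving `C=[CH:9][O:4][N:2]=[CH2:8]`, how high is the barrier and what does the transition state look like?

The forecaster could see the two drawn structures, the bonds that change, the level and the medium. No energy, no length and no bond order of the calculation was available to it. The drawing itself says this much. In the reactant N2 carries a formal positive charge and O4 a formal negative one, and N2 is bonded to O4, to the methylene carbon C8 and to the vinyl carbon C9. In the product both formal charges are gone and C9 is attached to O4. The bond C9-O4 forms and the bond C9-N2 breaks, while N2 and O4 remain joined throughout.

The forecaster pictured a transition state in which C9 bridges N2 and O4. It reasoned that the vinyl group could take up electron density from the oxygen, so the shift should be easier than that of a saturated group. The forecaster thought that the methylene group on N2 would bring no special help. The forecaster judged that the cost would come mainly from the tight bridged arrangement and from bonding to nitrogen being given up while bonding to oxygen was still incomplete. Such a shift was expected to be costly despite a driving force toward the neutral product. On the place of the saddle point, the forecaster reasoned that an energy-releasing step should not have a late transition state, but that the bridge would require both bonds to be stretched, and it concluded that the transition state would be central. The two partial bonds were expected to be almost equal in length, with the forming bond to oxygen expected to be the longer of the two.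

Now the computed geometry. The optimised saddle point has a single imaginary frequency of 763i cm-1, and the path has a single stage. The breaking bond starts from a C9-N2 distance of 1.45 Å at the reactant end of the path. The saddle point shows a C9-N2 distance of 1.59 Å at the transition state. On this bond, the forecast of 1.90 Å for C9-N2 is 0.31 Å longer than the calculated value. For the forming bond the optimised structure has a C9-O4 distance of 1.66 Å, to be set beside a C9-O4 distance of 1.37 Å at the product end of the path. The blind forecast of 1.95 Å for C9-O4 at the transition state is 0.29 Å longer than the calculated value.

How far have the two bonds come? A convention is needed for that question: by bond order is meant the Wiberg bond order in the IAO basis, by charge the IAO charge, at B3LYP-D3(BJ)/def2-SVP. In these terms C9-O4 has made 47% of its change in bond order at the transition state, and C9-N2 has made 33% of its change in bond order. The calculation adds that on average the two forming and breaking bonds stand at 40% of their change in bond order. As to the place of the saddle point along the path, the blind forecast that the transition state would be central does not hold: the transition state is early.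

The charges on the three atoms of the bridge can be followed from the reactant to the saddle point. The reactant carries 0.29 e on N2 at the reactant end of the path, -0.05 e on C9 and -0.48 e on O4. At the saddle point the same atoms carry 0.12 e on N2 at the transition state, 0.11 e on C9 and -0.36 e on O4.

What remains is the energy, and here too a convention comes in: the level is ωB97M-V/def2-TZVP//B3LYP-D3(BJ)/def2-SVP in the gas phase and the energies are given in electronic energy, unless something else is named; a barrier is counted from the minimum at the reactant end of the path. Across the whole step the calculation finds a reaction energy in electronic energy between the minima at the two ends of the path at ωB97M-V/def2-TZVP//B3LYP-D3(BJ)/def2-SVP in the gas phase that comes to -10.6 kcal/mol. The climb to the saddle point comes out as a barrier of 52.2 kcal/mol in electronic energy above the minimum at the reactant end of the path at ωB97M-V/def2-TZVP//B3LYP-D3(BJ)/def2-SVP in the gas phase. Regarding that height, the blind forecast of 38.0 kcal/mol for the barrier in electronic energy above the minimum at the reactant end of the path at ωB97M-V/def2-TZVP//B3LYP-D3(BJ)/def2-SVP in the gas phase lies 14.2 kcal/mol under the calculated value.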